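`O=C(C(F)(F)F)[C@:6]1(C(F)(F)F)[CH2:5][C:8](=O)[O:7]1>>O=[C:8]=[CH2:5].O=C(C(F)(F)F)[C:6](C(F)(F)F)=[O:7]`

`CC(=O)c1ccc([C@@:6]2(C(F)(F)F)[CH2:5][C:8](=O)[O:7]2)cc1>>CC(=O)c1ccc([C:6](C(F)(F)F)=[O:7])cc1.O=[C:8]=[CH2:5]`

The two reactions drawn here belong to one class: read from left to right, each is a [2+2] cycloreversion of a beta-lactone to a ketene and a carbonyl compound.

The two structures differ in one group, the one on C6: a trifluoroacetyl group in the trifluoroacetyl member and a 4-acetylphenyl group in the 4-acetylphenyl member. C6 is a reacting atom, and the varied group is bonded directly to it. In the trifluoroacetyl member, a ketone carbonyl carbon bearing a trifluoromethyl group is attached to C6. In the 4-acetylphenyl member, a benzene ring is attached to C6 and carries an acetyl group para to that attachment. Each reactant is a beta-lactone, a four-membered ring. Around this ring, the methylene carbon C5 is bonded to C6 and to the carbonyl carbon C8, and the ring oxygen O7 links C8 back to C6. In both members, C6 also bears a trifluoromethyl group. The same two ring bonds break in both reactions: C5-C6 and O7-C8. C5-C8 rises to a double bond, and C6-O7 rises to a double bond. No bond forms between atoms that were unbonded. C5 and C8, with the exocyclic oxygen on C8, leave as ketene in both reactions. C6 and O7 become a new ketone carbonyl. The trifluoroacetyl member thereby yields a diketone with two directly bonded carbonyl groups, each bearing a trifluoromethyl group. The 4-acetylphenyl member yields an aryl trifluoromethyl ketone that keeps its para acetyl group.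

Both kinds of energy rest on the geometries computed at B3LYP-D3(BJ)/def2-SVP, and the harmonic frequencies are computed there too; at 1.0 kcal/mol or less a gap counts as too close to call; a barrier means, for both members, the height above the reactant at its lowest located minimum; every barrier below is computed at B3LYP-D3(BJ)/def2-SVP in the gas phase; the free energies are for 298.15 K, each molecule taken as an ideal gas at 1 atm.

In electronic energy the calculation gives 52.6 kcal/mol for the trifluoroacetyl member and 53.0 kcal/mol for the 4-acetylphenyl member; with 0.4 kcal/mol between the two, the barriers are too close to call.

The trifluoroacetyl member comes to a barrier of 48.8 kcal/mol in free energy, the 4-acetylphenyl member to one of 49.9 kcal/mol; the trifluoroacetyl member's is the lower by 1.1 kcal/mol.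

From electronic energy to free energy the trifluoroacetyl member's barrier moves by -3.8 kcal/mol and the 4-acetylphenyl member's by -3.1 kcal/mol; the gap, the 4-acetylphenyl member's barrier less the trifluoroacetyl member's, goes from +0.4 kcal/mol to +1.1 kcal/mol: a move of 0.7 kcal/mol.

Over 170 counted pairs, made of 138 reactions of this class, the sizes of the moves have these medians: 3.4 kcal/mol for a barrier, 0.5 kcal/mol for a gap; for eight of ten gaps the move is 0.8 kcal/mol or less; among the 129 pairs with a called gap in electronic energy the order is the same in free energy for 115, the other way round for none and too close to call for 14; this pair is among those counted.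

With a further pair of the class in view, the gap in free energy is estimated as the gap in electronic energy, plus or minus 0.8 kcal/mol in eight cases of ten; against a gap's 0.5 kcal/mol, a barrier's own median move is 3.4 kcal/mol: twice as much or more; these numbers are on the change of the kind of energy alone, not on how true the harmonic treatment is.

This pair's gap moves by 0.7 kcal/mol, within the 0.8 kcal/mol that eight of ten keep; the order of the two is too close to call in electronic energy and called in free energy, with the trifluoroacetyl member the lower.

How often such an estimate holds was counted on some computed cases of the class; for further cases it may hold less often.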